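How high is the barrier for this step, and what exactly does that one number count?

Let us read the drawing first: `CO[C@@H:2]1[C:9](=O)[CH:1]=[C:3]1C>>CO/[CH:2]=[C:3](\C)[CH:1]=[C:9]=O`. The reactant holds a four-membered ring. C2 is the saturated ring carbon, and it bears the methoxy group and one hydrogen. Next to it stand C9, the carbonyl carbon, and C3, which carries the methyl group. C1 carries one hydrogen and links C9 to C3, and it is drawn with a double bond to C3.

Now compare the two sides. C9-C2 breaks, C3-C2 rises to a double bond, C9-C1 rises to a double bond, and C1-C3 drops to a single bond. The methoxy group ends on a carbon of the open chain, and C9 ends as the ketene carbon. As drawn, from left to right, this step is an electrocyclic ring opening of a cyclobutenone to a vinylketene.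

Before any number, think about what one might guess from these structures. The forecaster reasoned that a donor on C2 would rotate outward as the ring opens. That outward rotation should bring the barrier below what a bare cyclobutenone would need. The methyl group on C3 was expected to contribute little. For the energy of the whole step, the forecaster judged that opening the ring and conjugating the chain would roughly balance the loss of a sigma bond and the instability of a ketene. The methoxy group on C2 should tip that balance toward the open form.

Now to the number itself. From here on, energies are given in electronic energy at ωB97M-V/def2-TZVP//B3LYP-D3(BJ)/def2-SVP in the gas phase, unless something else is named, and a barrier is counted from the reactant at its lowest located minimum. For this step the calculation gives a barrier in electronic energy above the reactant at its lowest located minimum at ωB97M-V/def2-TZVP//B3LYP-D3(BJ)/def2-SVP in the gas phase that comes to 25.7 kcal/mol. On the height of the climb, the blind forecast of 25.0 kcal/mol for the barrier in electronic energy above the reactant at its lowest located minimum at ωB97M-V/def2-TZVP//B3LYP-D3(BJ)/def2-SVP in the gas phase was 0.7 kcal/mol too low, which counts as a hit.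

From where else can the count begin? The minimum at the reactant end of the path is a starting point of its own. Taken from there, the path shows a barrier in electronic energy above the minimum at the reactant end of the path at ωB97M-V/def2-TZVP//B3LYP-D3(BJ)/def2-SVP in the gas phase that comes to 25.7 kcal/mol.

Next, keep the geometries and change the method. On the geometries optimised at B3LYP-D3(BJ)/def2-SVP, the saddle point's and those of the minima on both sides, the barrier in electronic energy above the reactant at its lowest located minimum in the gas phase comes to 22.0 kcal/mol at B3LYP-D3(BJ)/def2-SVP, 20.8 kcal/mol at B3LYP-D3(BJ)/def2-TZVP, 24.5 kcal/mol at PBE0-D3(BJ)/def2-SVP, 26.8 kcal/mol at ωB97X-D/def2-SVP and 25.7 kcal/mol at ωB97M-V/def2-TZVP. Read as shifts, going from B3LYP-D3(BJ)/def2-SVP to B3LYP-D3(BJ)/def2-TZVP//B3LYP-D3(BJ)/def2-SVP, in electronic energy in the gas phase, lowers the barrier, counted from the reactant at its lowest located minimum, by 1.2 kcal/mol. In the same way, going from B3LYP-D3(BJ)/def2-SVP to PBE0-D3(BJ)/def2-SVP//B3LYP-D3(BJ)/def2-SVP, in electronic energy in the gas phase, raises the barrier, counted from the reactant at its lowest located minimum, by 2.5 kcal/mol. Likewise, going from B3LYP-D3(BJ)/def2-SVP to ωB97X-D/def2-SVP//B3LYP-D3(BJ)/def2-SVP, in electronic energy in the gas phase, raises the barrier, counted from the reactant at its lowest located minimum, by 4.8 kcal/mol.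

The surroundings come last. Going from the gas phase to a conductor-like polarizable continuum model of acetonitrile at B3LYP-D3(BJ)/def2-SVP, in electronic energy, moves the barrier, counted from the reactant at its lowest located minimum, by 0.9 kcal/mol, which counts as about the same. A second model of that solvent stands beside it: going from the gas phase to the SMD (solvation model based on density) continuum model of acetonitrile at B3LYP-D3(BJ)/def2-SVP, in electronic energy, raises the barrier, counted from the reactant at its lowest located minimum, by 1.2 kcal/mol. Then comes toluene: going from the gas phase to a conductor-like polarizable continuum model of toluene at B3LYP-D3(BJ)/def2-SVP, in electronic energy, moves the barrier, counted from the reactant at its lowest located minimum, by 0.5 kcal/mol, which counts as about the same. Its second model completes the set: going from the gas phase to the SMD (solvation model based on density) continuum model of toluene at B3LYP-D3(BJ)/def2-SVP, in electronic energy, moves the barrier, counted from the reactant at its lowest located minimum, by 0.8 kcal/mol, which counts as about the same.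

Where does the step lead? The path ends with a 0.5 kcal/mol reaction energy in electronic energy between the minima at the two ends of the path at ωB97M-V/def2-TZVP//B3LYP-D3(BJ)/def2-SVP in the gas phase. The geometry's own method gives a -2.2 kcal/mol reaction energy in electronic energy between the minima at the two ends of the path at B3LYP-D3(BJ)/def2-SVP in the gas phase. Beside these stands a -0.2 kcal/mol reaction energy in electronic energy between the separate, relaxed molecules of the two sides at ωB97M-V/def2-TZVP//B3LYP-D3(BJ)/def2-SVP in the gas phase. The blind forecast of -1.0 kcal/mol for the reaction energy in electronic energy between the separate, relaxed molecules of the two sides at ωB97M-V/def2-TZVP//B3LYP-D3(BJ)/def2-SVP in the gas phase was 0.8 kcal/mol too low, which counts as a hit.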